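`Fc1cc(F)cc([C:7]2=[CH:3][CH2:9][CH:11]=[CH:10][CH2:4]2)c1`

Which of H9-H4, H9-C9 and C4-H4 has to be made, and which have to be broken, in `Fc1cc(F)cc([C:7]2=[CH:3][CH2:9][CH:11]=[CH:10][CH2:4]2)c1>>Fc1cc(F)cc(-[c:7]2[cH:3][cH:9][cH:11][cH:10][cH:4]2)c1.[H][H]`?

As drawn, from left to right, this step is a loss of dihydrogen from a cyclohexa-1,4-diene to an arene.

H9-H4 is the new bond. H9-C9 breaks and C4-H4 breaks, and these two bonds to hydrogen are gone on the product side.

What stands on the left? One molecule: a six-membered carbon ring of C7, C3, C9, C11, C10 and C4, with C3-C7 and C10-C11 drawn double. C7 carries a phenyl ring with two fluorine atoms, each meta to the bond that joins this ring to C7.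

What sits at the reacting carbons? C9 and C4 stand opposite each other in the ring, and each carries two hydrogens as drawn: H9 and one other on C9, H4 and one other on C4. The neighbours of C9 are C3 and C11. The neighbours of C4 are C7 and C10.

What stands on the right? There are two molecules. One is dihydrogen, made of H4 and H9. The other is a biaryl, in which the six-membered ring of C7 to C4 is a benzene ring, each of its carbons bearing one hydrogen except C7. C9-C3, C9-C11, C7-C4 and C4-C10, drawn single on the left, gain double-bond character as ring bonds of this arene.

A reaction energy is the difference between the separate, relaxed molecules of the two sides; the comparison is of electronic energies in the gas phase; the geometries come from B3LYP-D3(BJ)/def2-SVP and stay the same at both levels.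

The reaction energy of this step is -1.5 kcal/mol at B3LYP-D3(BJ)/def2-SVP, -3.6 kcal/mol at B3LYP-D3(BJ)/def2-TZVP, a shift of -2.1 kcal/mol.

Within the class, over 117 counted steps, the same change of level shifts the reaction energy by -1.9 kcal/mol in the median, by -2.1 kcal/mol to -1.6 kcal/mol in eight of ten; among those counted, this step lies at the lower end of that span.

As to a further step of the class, its reaction energy at B3LYP-D3(BJ)/def2-SVP less 1.9 kcal/mol stands for the one at B3LYP-D3(BJ)/def2-TZVP, give or take 0.3 kcal/mol (how far that span reaches from its median); it is the shift's spread that the margin measures: how near either level comes to the true value is another matter.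

This step by the rule: -1.5 kcal/mol less 1.9 kcal/mol comes to -3.4 kcal/mol, against -3.6 kcal/mol at B3LYP-D3(BJ)/def2-TZVP, 0.2 kcal/mol away, inside the margin.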